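Picture what the forecaster had on the desk: two drawn molecules, the product, and the bonds that change. What was missing? Every calculated number. Let us look at the same drawings. The whole reaction is `CC(=O)[C:3]#[N+:5][O-:4].CS[C:2]#[C:1]C>>CS[c:2]1[o:4][n:5][c:3](C(C)=O)[c:1]1C`. To give the two molecules their names, partner A is `CC(=O)[C:3]#[N+:5][O-:4]`, which bears C3, O4 and N5, and partner B is `C[C:1]#[C:2]SC`, which bears C1 and C2. In partner A an acetyl group stands on C3, and C3, N5 and O4 follow one another in a chain. In partner B a methyl group stands on C1 and a methylthio group on C2. The product is a ring of five atoms, `CS[c:2]1[o:4][n:5][c:3](C(C)=O)[c:1]1C`. To get there, C3-C1 forms and O4-C2 forms.

How did the reasoning go from these drawings? The forecaster reasoned that the acetyl group would pull electron density out of the chain and make C3 the best place to accept electrons. It reasoned that the methylthio group would push electron density into the triple bond and that the donating end would be C1. The forecaster concluded that the strongest contact should therefore be the one from C3 to C1. The contact from O4 to C2 was expected to be the longer of the two at the transition state, though both were expected to be on their way. The forecaster thought that such a matched pair should meet a barrier below that of an unpolarised pair. It also argued that forming a stable ring out of two triple bonds would release much energy and that this should push the saddle point toward the reactants.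

Now to the calculation, and geometry comes before energy. Where do the reacting atoms stand at the saddle point? They form a ring of five atoms there, and the optimised structure has C3-C1 measuring 2.03 Å at the transition state. The forecast of 2.18 Å for C3-C1 is 0.15 Å longer than the calculated value and counts as a hit. What about the other contact? The same structure shows O4-C2 measuring 3.46 Å. On this second distance, the forecast of 2.40 Å for O4-C2 is 1.06 Å shorter than the calculated value. For scale, you can set these against the finished ring, which has C3-C1 measuring 1.44 Å at the product end of the path and O4-C2 measuring 1.36 Å.

Lengths are one way of looking at a bond; how much bonding is there? A word on definitions: the bond orders are of Wiberg's kind, in the IAO basis and the charges are IAO charges, at B3LYP-D3(BJ)/def2-SVP. By that count, the bond order of O4-C2 at the transition state, 0.08, is smaller than that of C3-C1, 0.34. Expressed as progress, C3-C1 has covered 28% of the way to its product bond order at the transition state, while O4-C2 has covered 7% of the way to its product bond order. The old multiple bonds can be asked the same question, and the computed structure carries a C1-C2 bond order of 2.36 and a C3-N5 bond order of 1.98. Does charge move between the two molecules? Yes: partner B has given up 0.21 e of charge at the transition state. As for the course of the whole path, the path runs in two stages through a single transition state, with no minimum between them. And the average over both new bonds? The two forming bonds have made 18% of their change in bond order on average at the transition state. Turning to the place of the saddle point on the path: the blind forecast that the transition state would be early holds: the saddle point is early.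

Only now do we need energies. Here is the convention for them: barriers are counted from the separated molecules; unless something else is named they are given in electronic energy, in the gas phase, at ωB97M-V/def2-TZVP//B3LYP-D3(BJ)/def2-SVP. What does it cost to bend the two molecules into their shapes at the saddle point? At the level of the geometry, the 13.2 kcal/mol of electronic energy to distort partner A, the 6.8 kcal/mol of electronic energy to distort partner B and the electronic interaction energy of -15.4 kcal/mol between them add up to the barrier of 4.6 kcal/mol in electronic energy above the separated molecules at B3LYP-D3(BJ)/def2-SVP in the gas phase. The end of the path is marked by a reaction energy of -86.1 kcal/mol in electronic energy between the separate, relaxed molecules of the two sides at ωB97M-V/def2-TZVP//B3LYP-D3(BJ)/def2-SVP in the gas phase. How high is the climb itself? The calculation finds a barrier in electronic energy above the separated molecules at ωB97M-V/def2-TZVP//B3LYP-D3(BJ)/def2-SVP in the gas phase that comes to 12.5 kcal/mol. The blind forecast of 10.0 kcal/mol for the barrier in electronic energy above the separated molecules at ωB97M-V/def2-TZVP//B3LYP-D3(BJ)/def2-SVP in the gas phase lies 2.5 kcal/mol under the calculated value.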